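The bonds to be made and changed, named by their atom labels, all lie in this reaction: `C[C:1]#[N+:8][CH-:5]/[C:3](C)=[N:7]/C1CC1>>C[c:1]1[n:8][cH:5][c:3](C)[n:7]1C1CC1`. As drawn, from left to right, this step is a ring closure of a C-imidoyl nitrile ylide to an imidazole.

The reactant `C[C:1]#[N+:8][CH-:5]/[C:3](C)=[N:7]/C1CC1` is an open chain of five heavy atoms in the order C1, N8, C5, C3, N7, with its groups attached along the way. C1 carries a methyl group and is joined to N8 by a triple bond. N8 carries the formal positive charge and has two neighbours, C1 and C5. C5 carries one hydrogen and the formal negative charge, and its remaining bond, drawn single, runs to C3. C3 carries the second methyl group and a double bond to N7. N7 carries a cyclopropyl group, attached through one carbon of that three-membered ring. The two ends of the chain are C1 and N7, and the reactant has no bond between them.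

The one bond that has to form is C1-N7, and it closes the ring. Nothing breaks outright. Three bonds change order: C1-N8 drops to a double bond, C3-N7 drops to a single bond, and C5-C3 rises to a double bond. Both methyl groups, the hydrogen on C5 and the cyclopropyl group stay on their atoms throughout.

The product `C[c:3]1[cH:5][n:8][c:1](C)[n:7]1C1CC1` is neutral, with the formal charges on N8 and C5 gone. Its new feature is a five-membered ring of three carbons and two nitrogens, in which C1 sits between N8 and N7, and N7 now bears C1, C3 and the cyclopropyl group.

The geometries come from B3LYP-D3(BJ)/def2-SVP; the barriers, electronic energies in the gas phase, count from the reactant at its lowest located minimum. Between B3LYP-D3(BJ)/def2-SVP and B3LYP-D3(BJ)/def2-TZVP this step's barrier moves by +0.7 kcal/mol: from 2.2 kcal/mol to 2.9 kcal/mol. Over 42 steps of the class, computed alike, that change has a median of +0.4 kcal/mol; its middle eight tenths run from -0.1 kcal/mol to +0.7 kcal/mol: this step lies at the upper edge of that span. A small median move, +0.4 kcal/mol: what counts on a next step of this class computed alike is the allowance, 0.5 kcal/mol around the barrier at B3LYP-D3(BJ)/def2-SVP with the median added: it held in eight of ten or more of these steps. For this step the sum is 2.6 kcal/mol and the barrier at B3LYP-D3(BJ)/def2-TZVP 2.9 kcal/mol: 0.3 kcal/mol apart, within the allowance; with nothing added the two barriers lie 0.7 kcal/mol apart; this step is one of the 42 steps counted.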